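How far along its path does the saddle point lie when this nitrile sulfide meets this alkyne, and does the step go with its class?

Let us begin with the drawing: `Clc1ccc([C:9]#[N+:3][S-:4])cc1.C[C:6]#[CH:1]>>C[c:6]1[c:9](-c2ccc(Cl)cc2)[n:3][s:4][cH:1]1`. On the left stands the nitrile sulfide, `[S-:4][N+:3]#[C:9]c1ccc(Cl)cc1`. Its reacting chain has three atoms in a row: C9, N3 and S4. C9 carries a benzene ring with a chlorine atom in the para position, and that ring is the one substituent on the chain. N3 stands in the middle and bears the formal positive charge. S4 stands at the end of the chain, carries no further group and bears the formal negative charge. The partner, `[CH:1]#[C:6]C`, is an alkyne with its triple bond between C6 and C1. C6 bears a methyl group, and C1 bears a hydrogen atom. Neither alkyne carbon carries a ring or a heteroatom.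

The step drawn here, read from left to right, is a 1,3-dipolar cycloaddition of a nitrile sulfide to an alkyne.

Now to the bonds themselves. Two new bonds form in this step. C9-C6 joins the carbon that bears the chlorophenyl ring to the carbon that bears the methyl group. S4-C1 joins the sulfur to the carbon that bears the hydrogen. The two ends of the chain, C9 and S4, are thus the atoms that take up the alkyne, and N3 receives no new bond. Nothing breaks in the drawing: C9-N3 and C6-C1 are both triple as drawn, and both remain in the product as bonds of the new ring, each of a reduced order.

The product, `C[c:6]1[cH:1][s:4][n:3][c:9]1-c1ccc(Cl)cc1`, is a five-membered ring of three carbons, one nitrogen and one sulfur. Walking round it from S4, one meets C1 with its hydrogen, C6 with its methyl group, C9 with the chlorophenyl ring, then N3, and so arrives back at S4. The methyl group and the chlorophenyl ring stand on neighbouring ring carbons. The formal charges drawn on N3 and S4 are gone from the product.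

How far a bond has come means the share that it has made of its change in Wiberg bond order between the path's two ends; energies are electronic, at B3LYP-D3(BJ)/def2-SVP, in the gas phase, counted from the complex of the two partners. The step has a barrier of 16.4 kcal/mol and a reaction energy of -70.8 kcal/mol. At the saddle point C9-C6 measures 2.32 Å (bond order 0.23) and S4-C1 measures 2.65 Å (bond order 0.26). The 205 steps of its class, computed alike, have a median of 18% for how far the two forming bonds have come at the saddle point, and eight of ten lie between 16% and 20%; here it is 20% on the mean: this step lies at the upper edge of that span. These steps split at their median reaction energy, -75.4 kcal/mol: the more downhill half has its saddle points at a median of 17%, the other half at 19%: in this class the bonds have come less far at the saddle points of the more downhill steps; this step is of the less downhill half. From class to class: of the 87 classes computed alike, the third whose median reaction energies are the most downhill (-107.9 kcal/mol to -31.5 kcal/mol) has its classes' saddle points at a median of 27%, the middle third 39%, the third at the uphill end (-9.5 kcal/mol to +39.7 kcal/mol) 51%; this step's class, at -75.4 kcal/mol, is of the first third; for related steps textbooks know this direction, the more downhill the earlier the saddle point, as the Hammond postulate. With the geometries unchanged, a better level, ωB97M-V/def2-TZVP, gives this step a reaction energy of -79.1 kcal/mol. At ωB97M-V/def2-TZVP the median reaction energy for this step's class would be about -83 kcal/mol in place of -75.4 kcal/mol.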